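`[CH2:8]=[N+:4]=[N-:9].C[C:1](C1CC1)=[CH2:2]>>C[C@@:1]1(C2CC2)[CH2:8][N:4]=[N:9][CH2:2]1`

`[CH2:8]=[N+:4]=[N-:9].C[C:1]([N+](=O)[O-])=[CH2:2]>>C[C@@:1]1([N+](=O)[O-])[CH2:8][N:4]=[N:9][CH2:2]1`

The two reactions drawn here belong to one class: read from left to right, each is a 1,3-dipolar cycloaddition of a diazo compound to an alkene.

The single change between the two structures is the group on C1: the cyclopropyl member carries a cyclopropyl ring there, the nitro member a nitro group. This group sits directly on a reacting atom. The partner common to both members is diazomethane, a chain of C8, N4 and N9, with a positive formal charge on N4 and a negative one on the terminal N9. The other partner is an alkene with its double bond between C1 and C2; C1 also bears a methyl group, and C2 is a methylene end. Two new bonds form, C8-C1 and N9-C2. C8-N4 drops to a single bond, and C1-C2 drops to a single bond. Each product is a five-membered ring of C1, C8, N4, N9 and C2, with N4 and N9 joined by a double bond and uncharged. In this ring, C1 bears the methyl group and the cyclopropyl ring or the nitro group.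

At 1.0 kcal/mol or less a gap counts as too close to call; both members' barriers are counted from the separated molecules; each structure is the one optimised at B3LYP-D3(BJ)/def2-SVP, whatever the level of its energy; the numbers compared are electronic energies in the gas phase.

The barriers at B3LYP-D3(BJ)/def2-SVP are 15.7 kcal/mol for the cyclopropyl member and 9.6 kcal/mol for the nitro member: the two lie 6.1 kcal/mol apart, and the nitro member has the lower barrier.

At B3LYP-D3(BJ)/def2-TZVP the calculation gives 18.2 kcal/mol for the cyclopropyl member and 12.2 kcal/mol for the nitro member: the two lie 6.0 kcal/mol apart, and the nitro member has the lower barrier.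

Between B3LYP-D3(BJ)/def2-SVP and B3LYP-D3(BJ)/def2-TZVP the two barriers move by +2.5 kcal/mol (the cyclopropyl member) and +2.6 kcal/mol (the nitro member); the gap, the nitro member's barrier less the cyclopropyl member's, goes from -6.1 kcal/mol to -6.0 kcal/mol: a move of 0.1 kcal/mol.

Taking the counted pairs of the class together, 122 pairs of 139 reactions, a barrier's move has a median size of 2.4 kcal/mol, a gap's move one of 0.3 kcal/mol, and eight of ten gaps move by no more than 0.6 kcal/mol; where the gap is called at B3LYP-D3(BJ)/def2-SVP, in 102 pairs, the order holds at B3LYP-D3(BJ)/def2-TZVP in 99, turns in none and is too close to call in 3; this pair is one of those counted.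

For a further pair of this class, the gap at B3LYP-D3(BJ)/def2-TZVP is usually found within 0.6 kcal/mol of the gap at B3LYP-D3(BJ)/def2-SVP; against a gap's 0.3 kcal/mol, a barrier's own median move is 2.4 kcal/mol: twice as much or more; how true either level is lies outside these numbers.

This pair's gap moves by 0.1 kcal/mol, within the 0.6 kcal/mol that eight of ten keep; the order of the two holds, with the nitro member the lower at B3LYP-D3(BJ)/def2-SVP as at B3LYP-D3(BJ)/def2-TZVP.

How often such an estimate holds was counted on some computed cases of the class; for further cases it may hold less often.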